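Student: How high is the barrier for moving the amide carbon in `C=C(C(N)=O)/C(N)=C\C` to give `C=C=C(N)[C@@H](C)C(N)=O`, and what does the saddle point look like?

Tutor: Let me begin with what a forecaster made of the drawn structures alone. The forecaster thought at once of a shift of the amide carbon from one terminus of a three-carbon unit to the other. It reasoned that the migrating carbon would bridge both termini in a single four-membered arrangement. The forecaster held that such an arrangement should be costly, since the bridging carbon could not keep full bonding to both termini at once. It thought that the carbonyl group might ease this somewhat by letting the migrating carbon carry partial charge while only partly bound. The forecaster argued that the amino group would push electron density into the three-carbon unit, which should polarise the transition state. On these reasons the forecaster guessed a barrier and expected both partial bonds to be stretched well beyond ordinary single bonds. It expected the forming bond to be the shorter of the two. The forecaster judged that the bridging geometry would be close to symmetric, so it expected a central transition state.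

Now the structures themselves, in the labelled reaction `C=[C:4]([C:3](N)=O)/[C:6](N)=[CH:1]\C>>C=[C:4]=[C:6](N)[C@@H:1](C)[C:3](N)=O`. In the reactant, C3 is the amide carbon and is bonded to C4, which also carries the terminal methylene group. C6 bears the amino group, and C1 bears the methyl group. Between reactant and product C3-C4 breaks and C3-C1 forms. The reacting atoms C3, C4, C6 and C1 make up a ring of four atoms at the saddle point.

For the geometry of that ring, the calculation gives lengths of 1.68 Å for C3-C1 and 1.67 Å for C3-C4 at the transition state. A word on terms: by bond order is meant the Wiberg bond order in the IAO basis, by charge the IAO charge, at B3LYP-D3(BJ)/def2-SVP on the data set's geometries. On how far each bond has come: C3-C1 has made 81% of its change in bond order at the transition state, and C3-C4 has made 23% of its change in bond order. For the pair, the two forming and breaking bonds have made 52% of their change in bond order on average. The other two bonds of the ring appear in the calculation as C6-C4 with a bond order of 1.16 and C6-C1 with a bond order of 1.03. On the migrating carbon the calculation gives a charge of 0.38 e on C3.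

Your question about height needs a convention: what follows is electronic energy at B3LYP-D3/TZVP in the gas phase wherever nothing else is named, with each barrier counted from the reactant as the data set optimised it on its own. The energies are the RGD1 data set's own, at B3LYP-D3/TZVP; the set assigned the saddle point to this reaction with a trained classifier and reports no path followed from it at a DFT level; bond orders and charges are ours, at B3LYP-D3(BJ)/def2-SVP on the data set's geometries. The calculation gives a barrier of 70.4 kcal/mol in electronic energy at B3LYP-D3/TZVP in the gas phase (above the reactant as the data set optimised it on its own). Between the two sides it gives a reaction energy of 14.3 kcal/mol in electronic energy at B3LYP-D3/TZVP in the gas phase (between the molecules of the two sides, each as the data set optimised it on its own). For the way back it gives a reverse barrier of 56.1 kcal/mol in electronic energy at B3LYP-D3/TZVP in the gas phase (above the product as the data set optimised it on its own).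

That leaves the guesses, one by one. On the height: the blind forecast of 40.0 kcal/mol for the barrier in electronic energy at B3LYP-D3/TZVP in the gas phase (above the reactant as the data set optimised it on its own) came out 30.4 kcal/mol too low. On the new bond: the blind forecast of 2.12 Å for C3-C1 at the transition state came out 0.44 Å too long. On the old bond: the forecast of 2.25 Å for C3-C4 came out 0.58 Å too long. On the position of the saddle point: the blind forecast that the transition state would be central holds: the transition state is central.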